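`CC([CH3:5])[C@@H:8]1[C@H](C)[O:2]1`

The ring in which the bonds change holds four reacting atoms at the saddle point of this step, C5, H5, O2 and C8, in the reaction `CC([CH3:5])[C@@H:8]1[C@H](C)[O:2]1>>C[C@H]([OH:2])[C@H:8]1[C@H](C)[CH2:5]1`. This step is classed by the bonds that change in it: a carbon-carbon bond forms, a hydrogen-oxygen bond forms, a carbon-hydrogen bond breaks and a carbon-oxygen bond breaks; the other members are steps that start from one molecule, taken from two public data sets and computed anew, that share this pattern. Of a structure only the changing bonds, and which of them have an atom in common, decide on membership; 10 non-hydrogen atoms is the largest member's size. The starting molecule is an epoxide: a three-membered ring of O2, C8 and a carbon that carries a methyl group. C8 carries one hydrogen and, outside the ring, an isopropyl group. C5 is one of the two methyl carbons of that isopropyl group, and H5 is one of its three hydrogens. The central carbon of the group links C5 to C8 and also bears the second methyl group and a hydrogen. The C5-H5 bond breaks and the O2-H5 bond forms, which places H5 on oxygen. The C8-O2 bond breaks and the C5-C8 bond forms. The product is a cyclopropane, its new three-membered ring made of C5, C8 and the former central carbon of the isopropyl group, which now bears one methyl group and a hydrogen. C5 is now a ring methylene, and C8 bears a hydrogen and a side chain in which O2, now a hydroxyl oxygen, stands on a carbon with a methyl group. The two barriers are taken from the minimum at the reactant end of the path; one level serves throughout, B3LYP-D3(BJ)/def2-SVP in the gas phase, for geometries and harmonic frequencies too; in this class one molecule passes through the saddle point. The energy that vibrations keep at absolute zero, the zero-point energy, differs between starting point and saddle point: that difference is added to the electronic barrier. The electronic barrier of this step, 69.6 kcal/mol, becomes 66.1 kcal/mol with zero-point energy: the correction amounts to -3.5 kcal/mol. Four in five of 34 counted steps of the class show a correction from -6.7 kcal/mol to -3.9 kcal/mol, median -5.5 kcal/mol; this step's correction lies over that range. With only the electronic barrier of a further step in hand: take off 5.5 kcal/mol, keep 1.6 kcal/mol as margin; at least four of five counted steps lay inside. Checked on this step itself: 64.1 kcal/mol from the rule, 66.1 kcal/mol from the calculation, a distance of 2.0 kcal/mol, outside the margin.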